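`C/[N:6]=[N+:1](\C)[N-:9]C.C1[CH:5]=[CH:8]1>>C[N:6]1[N:1](C)[N:9](C)[C@H:8]2C[C@@H:5]12`

`C/[N:6]=[N+:1](\C)[N-:9]C(=O)C(F)(F)F.C1[CH:5]=[CH:8]1>>C[N:6]1[N:1](C)[N:9](C(=O)C(F)(F)F)[C@@H:8]2C[C@H:5]12`

One class holds both reactions shown: taken from left to right as drawn, either one is a 1,3-dipolar cycloaddition of an azimine to an alkene.

The methyl member and the trifluoroacetyl member share the same alkene on the left-hand side: cyclopropene, with its double bond between C5 and C8. They also share the same three-nitrogen backbone, N6, N1 and N9, with one methyl group on N6 and another on N1. In each reactant N6 is double-bonded to N1, N1 carries a formal plus charge and N9 a formal minus charge. The right-hand side of each reaction is one molecule, made from these two partners. It has two bonds that the left-hand side lacks: N6-C5 forms and N9-C8 forms. The N6-N1 double bond drops to a single bond, and the C5-C8 double bond drops to a single bond. The formal charges on N1 and N9 are gone. The product contains a five-membered ring of three nitrogens and two carbons, which shares an edge with the three-membered ring. The one group that is changed stands on N9: a methyl group in the methyl member, and a trifluoroacetyl group, joined through its carbonyl carbon, in the trifluoroacetyl member. On both sides of each reaction this group sits directly on N9, an atom whose bonds change, as N9 is one end of the new N9-C8 bond.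

One definition serves both members: right-hand side less left-hand side, taken between the separate, relaxed molecules of the two sides; two reaction energies within 1.0 kcal/mol of each other are too close to call; otherwise the more negative one is named as the lower; neither the kind of energy nor the medium changes: each number is an electronic reaction energy in the gas phase; the same structures, those optimised at B3LYP-D3(BJ)/def2-SVP, are used at both levels.

For the reaction energy at B3LYP/def2-SVP the calculation returns -49.1 kcal/mol for the methyl member and -56.3 kcal/mol for the trifluoroacetyl member: a difference of 7.2 kcal/mol, and the trifluoroacetyl member lies lower.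

The methyl member's reaction energy at B3LYP-D3(BJ)/def2-SVP amounts to -56.5 kcal/mol, the trifluoroacetyl member's to -64.1 kcal/mol: a difference of 7.6 kcal/mol, and the trifluoroacetyl member lies lower.

Subtracting the methyl member's reaction energy from the trifluoroacetyl member's gives the energy of a formal exchange: the trifluoroacetyl member's reaction forwards, the methyl member's backwards.

From B3LYP/def2-SVP to B3LYP-D3(BJ)/def2-SVP, -7.4 kcal/mol is the shift of the methyl member's reaction energy and -7.8 kcal/mol that of the trifluoroacetyl member's; the difference reads -7.2 kcal/mol at B3LYP/def2-SVP and -7.6 kcal/mol at B3LYP-D3(BJ)/def2-SVP and so changes by 0.4 kcal/mol.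

Within the class (289 counted pairs from 214 reactions), by size, reaction energies shift by 9.4 kcal/mol in the median and differences change by 0.5 kcal/mol; eight in ten differences change by no more than 1.1 kcal/mol; a lower member is named at B3LYP/def2-SVP in 217 pairs; at B3LYP-D3(BJ)/def2-SVP that member stays lower in 202, gives way in none, and the call is too close in 15; this pair was itself counted.

On a further pair from this class, estimate the difference at B3LYP-D3(BJ)/def2-SVP by the one at B3LYP/def2-SVP; eight times out of ten the two lie within 1.1 kcal/mol; of the 217 ranked pairs the ranking survives in 202; the 0.5 kcal/mol of a difference compares with 9.4 kcal/mol for a reaction energy on its own: at least double; whether either level is right in itself, these counts do not say.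

Held against that rule, this pair's difference changes by 0.4 kcal/mol, within the rule's 1.1 kcal/mol; at B3LYP/def2-SVP as at B3LYP-D3(BJ)/def2-SVP, the lower reaction energy belongs to the trifluoroacetyl member.

How often such an estimate holds was counted on some computed cases of the class; for further cases it may hold less often.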